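On seeing `C=[C:4]([NH:9]N)[CH:2](N)[C:1]#N`, the forecaster pictured a fragmentation through four centres. It reasoned that the hydrazino nitrogen would swing from the alkene carbon over to the nitrile carbon while two old bonds give way. The drawn structures say what must change. N9-C1 forms. C2-C1 breaks, and N9-C4 breaks as well. What remains is the allene `C=[C:4]=[CH:2]N`, in which C2 carries the amino group, and the second product `N#[C:1][NH:9]N`, in which N9 is joined to the cyano carbon C1. The reacting atoms N9, C4, C2 and C1 close a ring of four atoms at the transition state.

The forecaster argued that such a ring would be costly, since the forming and breaking bonds would be forced into a tight and nearly square arrangement with poor overlap. It expected the nitrogen to reach the nitrile carbon roughly side-on. Two features should ease the cost in the forecaster's view. The forecaster judged the nitrile carbon an acceptable target for an amine nitrogen. It thought that the amino group on the neighbouring carbon would support the developing allene as the cyano group departs. The second nitrogen of the hydrazino group was thought to make the attacking nitrogen more available. The forecaster reasoned that the balance of bonds lost and bonds made would leave the two ends of the path close in energy. From this balance it inferred that the transition state should sit near the middle of the path. The forming bond was expected to be still clearly stretched there, and the breaking bond from nitrogen to the alkene carbon was expected to be stretched to a like degree.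

The geometry comes before the energy. In the starting minimum the optimised structure has N9-C4 measuring 1.40 Å at the reactant end of the path and C2-C1 measuring 1.49 Å. At the saddle point the new bond to the cyano carbon appears as N9-C1 measuring 1.49 Å at the transition state, against N9-C1 measuring 1.34 Å at the product end of the path. On this distance, the blind forecast of 1.85 Å for N9-C1 at the transition state is 0.36 Å longer than the calculated value. The link to the alkene carbon is found as N9-C4 measuring 2.08 Å. The forecast of 1.95 Å for N9-C4 is 0.13 Å shorter than the calculated value and counts as a hit. The carbon-carbon bond to the cyano group completes the ring with C2-C1 measuring 1.73 Å.

How far has each bond come? A convention is needed for the answer: by bond order is meant the Wiberg bond order in the IAO basis, by charge the IAO charge, at B3LYP-D3(BJ)/def2-SVP. The computed values are an N9-C1 bond order of 0.86 at the transition state, a C2-C1 bond order of 0.63 and an N9-C4 bond order of 0.39. The bond between C2 and C4 shows a C2-C4 bond order of 1.22. In terms of progress, N9-C1 stands at 71% of its change in bond order, and C2-C1 stands at 37% of its change in bond order. For the third bond, N9-C4 stands at 66% of its change in bond order. On average the three forming and breaking bonds stand at 58% of their change in bond order, and the calculation assigns a synchronicity of 0.82 at the transition state. As to the place of the saddle point on the path, the blind forecast that the transition state would be central holds: this is a central transition state.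

The height of the climb remains. For the energies, what follows is electronic energy at M06-2X/def2-TZVP on geometries from B3LYP-D3(BJ)/def2-SVP in the gas phase wherever nothing else is named, with each barrier counted from the minimum at the reactant end of the path. The two ends of the path are separated by a reaction energy of 30.9 kcal/mol in electronic energy between the minima at the two ends of the path at M06-2X/def2-TZVP//B3LYP-D3(BJ)/def2-SVP in the gas phase. At this level the step is more uphill than the forecaster expected in guessing that the two ends would be close in energy. The passage through the ring of four atoms costs a 90.9 kcal/mol barrier in electronic energy above the minimum at the reactant end of the path at M06-2X/def2-TZVP//B3LYP-D3(BJ)/def2-SVP in the gas phase. For this quantity, the blind forecast of 45.0 kcal/mol for the barrier in electronic energy above the minimum at the reactant end of the path at M06-2X/def2-TZVP//B3LYP-D3(BJ)/def2-SVP in the gas phase lies 45.9 kcal/mol under the calculated value.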